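At the reactant end of the path stands `C=C1NCC(N)=C1C`, written with its labels as `C=[C:6]1[C:1](C)=[C:3](N)C[NH:2]1`. It is a ring of five atoms. N2 is bonded to C6, and C6 carries a methylene group outside the ring. C6 is also joined to C1, which bears a methyl group and is drawn with a double bond to C3. C3 holds the amino group and is linked through a ring methylene back to N2.

The product is `C=C=C(C)C1(N)CN1`, with labels `C=[C:6]=[C:1](C)[C:3]1(N)C[NH:2]1`. Here N2 sits in a ring of three atoms with C3 and the same methylene carbon, and C6 has become the middle carbon of an open chain. Reading one drawing against the other gives the list of changes. N2-C3 forms. N2-C6 breaks. C3-C1 drops to a single bond. C6-C1 rises to a double bond. N2 moves from one end of the C6, C1, C3 chain to the other end, and the reacting atoms form a ring of four atoms at the transition state.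

Three things are open. How high does the energy stand along the way? Where on the path does the transition state lie? Do the bonds at nitrogen change in one motion, or one after the other?

Two conventions are needed to follow the numbers. For the energies, the level is B3LYP-D3(BJ)/def2-SVP in the gas phase and the energies are given in electronic energy, unless something else is named; a barrier is counted from the minimum at the reactant end of the path. For the electronic bookkeeping, the charges are IAO charges and the bond orders are of Wiberg's kind, in the IAO basis.

The place to look at the start of the stretch is the nitrogen, with its bond to C6 and its distance to C3. In the calculation, 2% into the stretch of the path in which the bonds change, the electronic energy at B3LYP-D3(BJ)/def2-SVP in the gas phase stands at 27.8 kcal/mol above the minimum at the reactant end of the path; N2-C3 is 2.26 Å long (bond order 0.02), N2-C6 is 1.61 Å long (0.98).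

What to watch next is the same pair of distances around N2, now at the top of the energy profile. There, 51% into that stretch the energy stands at 86.9 kcal/mol; N2-C3 is 2.22 Å long (bond order 0.30), N2-C6 is 2.49 Å long (0.28).

Where is the saddle point itself? According to the computed path, the transition state comes at 52% of the stretch of the path in which the bonds change.

How high is the climb? The path's own level gives an 86.9 kcal/mol barrier in electronic energy above the minimum at the reactant end of the path at B3LYP-D3(BJ)/def2-SVP in the gas phase. A single-point energy on the same geometries yields an 89.9 kcal/mol barrier in electronic energy above the minimum at the reactant end of the path at ωB97M-V/def2-TZVP//B3LYP-D3(BJ)/def2-SVP in the gas phase.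

That leaves the question of sequence at nitrogen. Each bond has a point at which its change is halfway done, and these can be set side by side: N2-C6 reaches half of its change at 35% of the stretch of the path in which the bonds change, and N2-C3 reaches half of its change at 67% of that stretch.

As for the sequence, along the path N2-C3 lags behind N2-C6.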